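Study note, straight off the drawing: in `Fc1cc(F)cc(/[CH:2]=[CH:4]/[CH2:7][N:8]=[N+:9]=[N-:1])c1>>Fc1cc(F)cc([C@@H:2]([N:1]=[N+:9]=[N-:8])[CH:4]=[CH2:7])c1` the left side has an azide group on the methylene carbon C7, and a benzene ring with two fluorines on C2, each fluorine meta to the ring carbon bonded to C2. As drawn, from left to right, this step is a [3,3]-sigmatropic shift of an allylic azide (Winstein rearrangement).

The reactant is an open-chain allylic azide. Its carbon chain runs from the ring through C2 and C4 to C7. C2 bears one hydrogen, C7 bears two, and C4-C2 is drawn double and trans, with the ring on C2 across from C7 on C4. The azide runs outward from C7 through N8 and N9 to the end atom N1, with a formal plus charge on N9 and a formal minus charge on N1.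

The product is an isomer of the reactant and is also an allylic azide. N1-C2 forms, joining the end atom of the azide to the ring-bearing carbon. N8-C7 breaks, and C7 becomes a methylene end. C7-C4 rises to a double bond, and C4-C2 drops to a single bond. N8 is now the end atom of the azide and bears the formal minus charge. C2 holds four different partners, hydrogen, the ring, N1 and C4, and is drawn as a stereocentre.

All energies are electronic energies in the gas phase; a reaction energy is the difference between the reactant and the product, each at its lowest located minimum; the two levels differ in how the energy is computed, not in the structures: the geometries are those of B3LYP-D3(BJ)/def2-SVP. For this step the calculation gives a reaction energy of 4.2 kcal/mol at B3LYP-D3(BJ)/def2-SVP and of 2.3 kcal/mol at ωB97M-V/def2-TZVP, a shift of -1.9 kcal/mol. For this class (108 counted steps), shifts run from -2.5 kcal/mol to -0.5 kcal/mol in eight cases of ten, with a median of -1.6 kcal/mol; among those counted, this step lies inside that span. On a further step of the class, the estimate of the reaction energy at ωB97M-V/def2-TZVP is the value at B3LYP-D3(BJ)/def2-SVP less 1.6 kcal/mol, usually to within 1.1 kcal/mol, that span's farthest reach from its median; such a margin covers the move from one level to the other and says nothing of the error left at the second. Applied to this step, the rule turns 4.2 kcal/mol into 2.6 kcal/mol (less 1.6 kcal/mol), where ωB97M-V/def2-TZVP gives 2.3 kcal/mol; the two values lie 0.3 kcal/mol apart, inside the margin.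

How often such an estimate holds was counted on some computed cases of the class; for further cases it may hold less often.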